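Let us read the board before we touch any energy. We begin with the vinyl member: `C=C/[CH:3]=[N+:1](\C)[CH2-:5].CS[C:9]#[CH:4]>>C=C[C@H:3]1[N:1](C)[CH2:5][C:9](SC)=[CH:4]1`. On the left stands `C=C/[CH:3]=[N+:1](/[CH2-:5])C`, with a vinyl group on C3, a methyl group on N1, and two hydrogens on C5. Its partner is `[CH:4]#[C:9]SC`, with a methylthio group on C9 and a hydrogen on C4. Two bonds form, C3-C4 and C5-C9, the double bond N1-C3 drops to a single bond, and the triple bond C4-C9 drops to a double bond. The drawn product has a five-membered ring holding N1, C3, C4, C9 and C5.

The acetyl member keeps the same alkyne and the same methyl group on N1, and puts an acetyl group on C3: `[CH2-:5]/[N+:1](C)=[CH:3]/[C:6](C)=O`. The one change sits directly on C3, an atom on which a new bond forms.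

We have a blind forecast beside these drawings. The forecaster reasoned that an acetyl group on C3 would pull negative charge out of the ylide and into the carbonyl. It argued that this would stabilize the dipole in its ground state, and it reasoned that undoing the delocalization at C3 would cost distortion energy. The forecaster assumed that the sulfur-bearing alkyne could not profit much from the lowered dipole orbital. The forecaster expected the vinyl group to conjugate without withdrawing charge, and it judged that C3 would stay carbanion-like. The forecaster concluded that the vinyl member would have the lower barrier, and it guessed a size for the gap.

Unless something else is named, an energy here is an electronic energy at ωB97M-V/def2-TZVP on geometries from B3LYP-D3(BJ)/def2-SVP in the gas phase and a barrier is counted from the separated molecules. The blind forecast that the vinyl member would have the lower barrier holds: the barrier in electronic energy above the separated molecules at ωB97M-V/def2-TZVP//B3LYP-D3(BJ)/def2-SVP in the gas phase for the vinyl member, -3.6 kcal/mol, is lower than that for the acetyl member, 1.4 kcal/mol. Set side by side, the barrier in electronic energy above the separated molecules at ωB97M-V/def2-TZVP//B3LYP-D3(BJ)/def2-SVP in the gas phase of the vinyl member lies 5.0 kcal/mol below that of the acetyl member. As for the size of that gap, the blind forecast of 2.0 kcal/mol for the gap by which the vinyl member would lie below the other, both barriers taken in electronic energy above the separated molecules at ωB97M-V/def2-TZVP//B3LYP-D3(BJ)/def2-SVP in the gas phase, came out 3.0 kcal/mol too small.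

Now we go to each transition state, one new bond at a time. By bond order is meant the Wiberg bond order in the IAO basis, at B3LYP-D3(BJ)/def2-SVP. We start with C3-C4, the new bond on the very atom that carries the varied group. The two members are about the same in the share of its change in bond order that C3-C4 has made and the synchronicity, all at the transition state. Then comes C5-C9, the new bond at the other carbon end of the ylide. Here the share of its change in bond order that C5-C9 has made at the transition state of the acetyl member, 23%, is larger than that at the transition state of the vinyl member, 17%.

Inside each member we can hold the two new bonds against each other. C3-C4 and C5-C9 are about equally far along at the transition state of the vinyl member, and at the transition state of the acetyl member, C3-C4 and C5-C9 are about equally far along. On average the two forming bonds stand at 18% of their change in bond order at the transition state of the vinyl member, and on average the two forming bonds stand at 23% of their change in bond order at the transition state of the acetyl member. Placing these points on the path, the transition state is early in both members.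

The step ends at the drawn products, and there the reaction energy in electronic energy between the separate, relaxed molecules of the two sides at ωB97M-V/def2-TZVP//B3LYP-D3(BJ)/def2-SVP in the gas phase for the vinyl member, -85.9 kcal/mol, is lower than that for the acetyl member, -77.8 kcal/mol. One further pair of barriers goes on the board: the barrier in electronic energy above the separated molecules at B3LYP-D3(BJ)/def2-SVP in the gas phase for the acetyl member, -1.3 kcal/mol, is higher than that for the vinyl member, -5.3 kcal/mol.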